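What has to happen to the bonds in `O=[c:8]1[o:6][n:4][c:3](-[c:1]2ccccc2C2OCCO2)[o:5]1>>O=[C:8]=[O:6].c1cc[c:1]([N:4]=[C:3]=[O:5])c(C2OCCO2)c1`, and how high is the barrier?

Begin with the bonds. C1-N4 forms, C1-C3 breaks, N4-O6 breaks and C8-O5 breaks, so one bond is made and three are broken. Two other bonds change order: C3-O5 rises to a double bond, and O6-C8 rises to a double bond.

Now let us walk through the reactant as drawn, so you can place those labels. Its heart is a five-membered ring, and going round it you meet C3, N4, O6, C8 and O5. C3 bears the six-membered carbon ring through C1 and is drawn with a double bond to N4. C8 is the carbonyl carbon: it carries an oxygen outside the ring and is bonded to O5 and O6. On the six-membered carbon ring, the carbon next to C1 bears a second five-membered ring, an acetal with two oxygens. None of its atoms is labelled, and it appears unchanged in the product.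

Now follow the atoms across the arrow. With C8-O5 and N4-O6 broken, C8 keeps O6 and the carbonyl oxygen. With O6-C8 as a double bond, that fragment is carbon dioxide, `O=[C:8]=[O:6]`. The other fragment holds N4, C3, O5 and the six-membered carbon ring. There C1 has left C3 and is bonded to N4, so N4 now stands between C1 and C3, while C3 is bonded only to N4 and O5. The carbon-nitrogen double bond of the ring is drawn double on both sides of the arrow. That gives the isocyanate `[O:5]=[C:3]=[N:4][c:1]1ccccc1C1OCCO1`, with C3 as its central carbon and O5 as its terminal oxygen. So each of the two ring oxygens ends in a different product: O5 in the isocyanate, O6 in carbon dioxide. All of this is one step, with one saddle point between the reactant and the two products.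

No structure was relaxed in a solvent: each number there rests on single points at the gas-phase geometries and is set against the gas phase; energies are electronic, at B3LYP-D3(BJ)/def2-SVP, the barrier counted from the minimum at the reactant end of the path; 0.5 kcal/mol or less counts as about the same. For this step the calculation finds a barrier of 39.3 kcal/mol in the gas phase. With the conductor-like model, acetonitrile lowers the barrier by 0.3 kcal/mol; toluene lowers it by 0.1 kcal/mol: both count as about the same as in the gas phase. With SMD, acetonitrile lowers the barrier by 0.4 kcal/mol; toluene lowers it by 0.1 kcal/mol: both count as about the same as in the gas phase. For each solvent the two continuum models, the conductor-like one and SMD, give barriers within 0.5 kcal/mol of each other. The charges are IAO charges. The labelled atoms are C1 on the carbon ring and C3, N4, O5, O6 and C8 of the five-membered ring as drawn, and at them C1-N4 forms, C1-C3, N4-O6 and C8-O5 break, and C3-O5 and O6-C8 rise to double bonds. At the transition state the labelled atoms bear 0.36 e more charge, signs aside, than at the reactant end of the path. Take 100 steps computed alike whose labelled atoms bear over 0.10 e more charge, signs aside, at the transition state: acetonitrile in the conductor-like model lowers the barrier in 62 of them, leaves it about the same in 21 and raises it in 17; this step is among the 21 with about the same barrier; in SMD acetonitrile leaves this step's barrier about the same.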